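In `O=[C:7]1[CH:8]=[C:4](C(F)(F)F)[C@H:2]1Oc1ccccc1>>O=[C:7]=[CH:8]/[C:4](C(F)(F)F)=[CH:2]\Oc1ccccc1`, one bond has to break, and that is C7-C2. No new bond forms between atoms that were apart. C7-C8 rises to a double bond, C4-C2 rises to a double bond, and C8-C4 drops to a single bond. I read the left side as I read any starting material on a drawing: a four-membered ring of C7, C8, C4 and C2. C7 carries the carbonyl oxygen, C4 carries the trifluoromethyl group, and C2 carries the phenoxy group and one hydrogen. On the right side the ring is gone. C7 has become the middle carbon of the ketene unit, with its oxygen still attached, and C2 is now the alkene carbon holding the phenoxy group.

As drawn, from left to right, this step is an electrocyclic ring opening of a cyclobutenone to a vinylketene.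

The saddle point and the minima on both sides were optimised at B3LYP-D3(BJ)/def2-SVP, and the other levels here are single points on those geometries. As someone who plans syntheses, I want two answers from this. How high is the barrier at the level that found the structures? And how far does that number differ when the same structures are scored at other levels?

The level is B3LYP-D3(BJ)/def2-SVP in the gas phase and the energies are given in electronic energy, unless something else is named; a barrier is counted from the reactant at its lowest located minimum. The calculation puts the step at a 32.0 kcal/mol barrier in electronic energy above the reactant at its lowest located minimum at B3LYP-D3(BJ)/def2-SVP in the gas phase. What separates the ring from the open chain? The step carries a reaction energy of -13.2 kcal/mol in electronic energy between the separate, relaxed molecules of the two sides at B3LYP-D3(BJ)/def2-SVP in the gas phase.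

Now for the other levels, taken one functional at a time. The next level changes the functional and the basis set in one move. Scoring the same saddle point this way gives a 34.5 kcal/mol barrier in electronic energy above the reactant at its lowest located minimum at M06-2X/def2-TZVP//B3LYP-D3(BJ)/def2-SVP in the gas phase. For the two sides, the figure is a reaction energy of -13.0 kcal/mol in electronic energy between the separate, relaxed molecules of the two sides at M06-2X/def2-TZVP//B3LYP-D3(BJ)/def2-SVP in the gas phase. In electronic energy in the gas phase, the change from B3LYP-D3(BJ)/def2-SVP to M06-2X/def2-TZVP//B3LYP-D3(BJ)/def2-SVP raises the barrier, counted from the reactant at its lowest located minimum, by 2.5 kcal/mol.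

The remaining two levels use one functional with two basis sets, and I take the split-valence one to begin with. Here the saddle point comes out at a 37.1 kcal/mol barrier in electronic energy above the reactant at its lowest located minimum at ωB97X-D/def2-SVP//B3LYP-D3(BJ)/def2-SVP in the gas phase. The two sides stand at a reaction energy of -8.3 kcal/mol in electronic energy between the separate, relaxed molecules of the two sides at ωB97X-D/def2-SVP//B3LYP-D3(BJ)/def2-SVP in the gas phase. In electronic energy in the gas phase, the change from B3LYP-D3(BJ)/def2-SVP to ωB97X-D/def2-SVP//B3LYP-D3(BJ)/def2-SVP raises the barrier, counted from the reactant at its lowest located minimum, by 5.1 kcal/mol.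

Last comes the triple-zeta basis set. The saddle point now gives a 36.2 kcal/mol barrier in electronic energy above the reactant at its lowest located minimum at ωB97X-D/def2-TZVP//B3LYP-D3(BJ)/def2-SVP in the gas phase. For the two sides there is a reaction energy of -9.4 kcal/mol in electronic energy between the separate, relaxed molecules of the two sides at ωB97X-D/def2-TZVP//B3LYP-D3(BJ)/def2-SVP in the gas phase. In electronic energy in the gas phase, the change from B3LYP-D3(BJ)/def2-SVP to ωB97X-D/def2-TZVP//B3LYP-D3(BJ)/def2-SVP raises the barrier, counted from the reactant at its lowest located minimum, by 4.2 kcal/mol.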